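`FC(F)(F)O[C:4](=[CH2:8])[N-:2][N+:7]#[C:6]c1ccccc1`

The trifluoromethoxy group sits on C4, which also carries the methylene end C8 through a double bond. The phenyl ring sits on C6, which is joined by a triple bond to the formally cationic N7. N7 is bonded to the formally anionic N2, and N2 is bonded to C4. The reacting chain thus runs C8, C4, N2, N7, C6, and its two terminal atoms carry the methylene hydrogens on one side and the phenyl ring on the other. The reaction as drawn is `FC(F)(F)O[C:4](=[CH2:8])[N-:2][N+:7]#[C:6]c1ccccc1>>FC(F)(F)O[C:4]1=[N:2][N:7]=[C:6](c2ccccc2)[CH2:8]1`. The step drawn here, read from left to right, is a 1,5-electrocyclisation of an N-vinyl nitrile imine.

The product holds a five-membered ring with two neighbouring nitrogen atoms, and it carries no formal charges. C6-C8 forms and closes that ring. In the ring, C4 and C6 flank the two nitrogen atoms, and C8 bridges C4 and C6. In the drawing, N2-C4 rises to a double bond, C4-C8 drops to a single bond, and C6-N7 goes from a triple to a double bond. No bond is drawn as breaking, C4 keeps the trifluoromethoxy group, C6 keeps the phenyl ring, and C8 keeps both of its hydrogens. The drawing leaves three things open: where the transition state lies, how high the barrier stands, and how far the bond change has come there.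

Energies are given in electronic energy at B3LYP-D3(BJ)/def2-SVP in the gas phase, unless something else is named, and a barrier is counted from the minimum at the reactant end of the path. The charges are IAO charges and the bond orders are of Wiberg's kind, in the IAO basis. Along the path the bonds change in one stage.

Where does the transition state lie? The transition state comes at 32% of the stretch of the path in which the bonds change. For C6 and C8, 32% into the stretch of the path in which the bonds change, the electronic energy at B3LYP-D3(BJ)/def2-SVP in the gas phase stands at 16.6 kcal/mol above the minimum at the reactant end of the path; C6-C8 is 2.42 Å long (bond order 0.32). How high is the barrier? The calculation gives a barrier in electronic energy above the minimum at the reactant end of the path at B3LYP-D3(BJ)/def2-SVP in the gas phase that comes to 16.6 kcal/mol. Beside it stands a barrier in electronic energy above the minimum at the reactant end of the path at ωB97M-V/def2-TZVP//B3LYP-D3(BJ)/def2-SVP in the gas phase that comes to 13.7 kcal/mol. How far has the bond change come at the transition state? Judged by how far the bond change has come at the transition state, 27% (under 40% early, over 60% late), the transition state is early; the per cent of the stretch says where it lies on the way, which is another measure. Where does C6-C8 reach half of its change? C6-C8 reaches half of its change at 49% of the stretch of the path in which the bonds change.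

Attention then turns to C6-C8. 99% into the stretch of the path in which the bonds change, the electronic energy at B3LYP-D3(BJ)/def2-SVP in the gas phase stands at 21.7 kcal/mol below the minimum at the reactant end of the path; C6-C8 is 1.66 Å long (bond order 0.95). The point at 99% of that stretch is not the path's end: its energy stands 17.4 kcal/mol above the minimum at the product end of the path. The step has a reaction energy in electronic energy between the minima at the two ends of the path at B3LYP-D3(BJ)/def2-SVP in the gas phase that comes to -39.1 kcal/mol. B3LYP-D3(BJ)/def2-SVP puts this step's reaction energy too high: on the same geometries ωB97M-V/def2-TZVP gives -49.9 kcal/mol.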